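Note to self: work through this one from the structures, slowly. Start at the reactant end of the path, with the drawn left side and every bond of it in place: `CCC[N+:4]([BH-:3](C)C)=[C:2](C)C>>CCC[N:4]([B:3](C)C)[CH:2](C)C`. On the left, N4 bears the propyl group, carries the formal plus charge and is double-bonded to C2. C2 holds two methyl groups besides. B3 is bonded to N4, to two methyl groups and to H3, and carries the formal minus charge. That gives B3 four neighbours and C2 three. On the right the count is turned round: B3 has three neighbours, C2 has four, and both B3 and N4 are neutral as drawn. N4 has three neighbours on both sides: the propyl carbon, B3 and C2. H3 is the one atom that changes partner. H3-C2 forms, B3-H3 breaks, and C2-N4 drops to a single bond. The propyl group and the four methyl groups stand unchanged on both sides.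

The step drawn here, read from left to right, is a hydride shift from boron to carbon in the Lewis adduct of a borane and an imine. The step starts from the Lewis adduct of the borane and the imine, and the B-N bond stays; the saddle point and the path are computed here for that adduct alone, in the gas phase.

What stays open from the drawing alone is where along the path the transition state lies and how high it stands; both get asked at their place. Conventions for these notes come next. For energies, unless something else is named, an energy here is an electronic energy at B3LYP-D3(BJ)/def2-SVP in the gas phase and a barrier is counted from the minimum at the reactant end of the path. For bonds, by bond order is meant the Wiberg bond order in the IAO basis, by charge the IAO charge.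

Now walk along the path. The atoms to watch are H3, C2 and B3, and the two bonds to read are H3-C2 and B3-H3. 2% of the way along the stretch of the path in which the bonds change, the electronic energy at B3LYP-D3(BJ)/def2-SVP in the gas phase lies 22.3 kcal/mol above the minimum at the reactant end of the path; H3-C2 measures 2.11 Å (bond order 0.04), B3-H3 measures 1.24 Å (0.86).

Next, the saddle point. Where does the transition state lie? 20% of the stretch of the path in which the bonds change lies before the transition state. How far have H3-C2 and B3-H3 come there, taken by their bond orders? Early or late is judged here by the bond orders: on average the two forming and breaking bonds have come 16% of their way at the transition state (early under 40%, late over 60%), which makes it early; the place on the way, in per cent of the stretch, is a second measure. And how high does that transition state stand above the adduct? The calculation gives a barrier of 23.1 kcal/mol at B3LYP-D3(BJ)/def2-SVP in the gas phase, in electronic energy, above the minimum at the reactant end of the path. Beside it stands a barrier of 22.9 kcal/mol at ωB97M-V/def2-TZVP//B3LYP-D3(BJ)/def2-SVP in the gas phase, in electronic energy, above the minimum at the reactant end of the path. The path has a single stage.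

Now the other side of the transition state. Read H3-C2 and B3-H3 once more. 96% of the way along the stretch of the path in which the bonds change, the electronic energy at B3LYP-D3(BJ)/def2-SVP in the gas phase lies 2.6 kcal/mol below the minimum at the reactant end of the path; H3-C2 measures 1.12 Å (bond order 0.87), B3-H3 measures 1.99 Å (0.05). The point at 96% of that stretch is not the path's end: its energy stands 28.1 kcal/mol above the minimum at the product end of the path. The step comes with a reaction energy of -30.7 kcal/mol at B3LYP-D3(BJ)/def2-SVP in the gas phase, in electronic energy, between the minima at the two ends of the path.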